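I start with the drawing: `C=C[C:4]([CH:5]=[CH2:1])=[O:8].c1ccc(S[CH:2]=[CH2:7])cc1>>C=C[C:4]1=[CH:5][CH2:1][CH2:7][C@@H:2](Sc2ccccc2)[O:8]1`. On the left, C4 carries O8 as a carbonyl oxygen. C4 also carries two vinyl groups, and one of them is C5 with its end carbon C1. In the other molecule, C2 bears the phenylthio group and C7 is a bare methylene end.

I commit to the connections. C1-C7 forms. O8-C2 forms. The product ring has six atoms: C4, C5, C1, C7, C2 and O8. C4-O8 drops to a single bond. C1-C5 drops to a single bond. C7-C2 drops to a single bond. C5-C4 rises to a double bond. The second vinyl group stays on C4, and the phenylthio group stays on C2.

The step drawn here, read from left to right, is a hetero-Diels-Alder reaction of a heterodiene with an alkene.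

What height should I look for? The forecaster reasoned that an electron-poor heterodiene would meet an electron-rich alkene. The forecaster judged the alkene to be moderately activated. The forecaster reasoned that this pairing would set the barrier height. The reaction should run clearly downhill. It reasoned that the drop would be less than in an all-carbon cycloaddition. The forecaster argued that one new carbon-oxygen single bond would be formed at the cost of a carbon-oxygen double bond.

Before I quote any energy, I fix the convention: unless the sentence names something else, read every energy as electronic energy at ωB97M-V/def2-TZVP on geometries from B3LYP-D3(BJ)/def2-SVP in the gas phase and every barrier as measured from the separated molecules. The saddle point sits at a barrier of 14.6 kcal/mol at ωB97M-V/def2-TZVP//B3LYP-D3(BJ)/def2-SVP in the gas phase, in electronic energy, above the separated molecules. The blind forecast of 21.0 kcal/mol for the barrier in electronic energy above the separated molecules at ωB97M-V/def2-TZVP//B3LYP-D3(BJ)/def2-SVP in the gas phase proved 6.4 kcal/mol too high.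

How much does that height depend on the level of theory? I set the levels side by side. The barrier in electronic energy above the separated molecules in the gas phase, always with the saddle point and the minima on both sides as optimised at B3LYP-D3(BJ)/def2-SVP, comes to 5.9 kcal/mol at B3LYP-D3(BJ)/def2-SVP, 9.8 kcal/mol at B3LYP-D3(BJ)/def2-TZVP, 13.0 kcal/mol at M06-2X/def2-TZVP, 6.5 kcal/mol at PBE0-D3(BJ)/def2-TZVP and 14.6 kcal/mol at ωB97M-V/def2-TZVP.

I take the shifts one at a time, starting from the geometry's own level. From B3LYP-D3(BJ)/def2-SVP to B3LYP-D3(BJ)/def2-TZVP//B3LYP-D3(BJ)/def2-SVP the barrier, counted from the separated molecules, rises by 3.9 kcal/mol; both barriers are in electronic energy in the gas phase. Next, from B3LYP-D3(BJ)/def2-SVP to M06-2X/def2-TZVP//B3LYP-D3(BJ)/def2-SVP the barrier, counted from the separated molecules, rises by 7.1 kcal/mol; both barriers are in electronic energy in the gas phase. Then, from B3LYP-D3(BJ)/def2-SVP to PBE0-D3(BJ)/def2-TZVP//B3LYP-D3(BJ)/def2-SVP the barrier, counted from the separated molecules, moves by 0.6 kcal/mol: the two values count as about the same; both barriers are in electronic energy in the gas phase.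

The medium is the remaining thing I can change. I begin with one solvent. At B3LYP-D3(BJ)/def2-SVP, in electronic energy, a conductor-like polarizable continuum model of acetonitrile in place of the gas phase moves the barrier, counted from the separated molecules, by 1.0 kcal/mol: the two values count as about the same. Next, at B3LYP-D3(BJ)/def2-SVP, in electronic energy, the SMD (solvation model based on density) continuum model of acetonitrile in place of the gas phase moves the barrier, counted from the separated molecules, by 0.6 kcal/mol: the two values count as about the same. I move to the other solvent. At B3LYP-D3(BJ)/def2-SVP, in electronic energy, a conductor-like polarizable continuum model of toluene in place of the gas phase moves the barrier, counted from the separated molecules, by 0.6 kcal/mol: the two values count as about the same. Then, at B3LYP-D3(BJ)/def2-SVP, in electronic energy, the SMD (solvation model based on density) continuum model of toluene in place of the gas phase moves the barrier, counted from the separated molecules, by 0.7 kcal/mol: the two values count as about the same.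

Now I go to where the step leads. The path ends with a -26.4 kcal/mol reaction energy at ωB97M-V/def2-TZVP//B3LYP-D3(BJ)/def2-SVP in the gas phase, in electronic energy, between the minima at the two ends of the path. I also get a -24.4 kcal/mol reaction energy at B3LYP-D3(BJ)/def2-SVP in the gas phase, in electronic energy, between the minima at the two ends of the path. The two sides give a -33.4 kcal/mol reaction energy at ωB97M-V/def2-TZVP//B3LYP-D3(BJ)/def2-SVP in the gas phase, in electronic energy, between the separate, relaxed molecules of the two sides. The blind forecast of -28.0 kcal/mol for the reaction energy in electronic energy between the separate, relaxed molecules of the two sides at ωB97M-V/def2-TZVP//B3LYP-D3(BJ)/def2-SVP in the gas phase proved 5.4 kcal/mol too high.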